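Notes to self on the amino shift in `C/[C:2](N)=[N:4]/[CH2:8][NH:7]C>>C[C:2](N)([N:4]=[CH2:8])[NH:7]C`. What the forecaster could see: the two drawn structures, the list of bonds that change, the level and the medium. What it could not see: any energy, any length, any bond order from the calculation.

Start with the structures. The reactant is `C[NH:7][CH2:8]/[N:4]=[C:2](/C)N`. C2 carries a methyl group and an amino group and is drawn with a double bond to N4. N4 is joined to the methylene carbon C8, and C8 carries the methylamino nitrogen N7. The product is `[CH2:8]=[N:4][C:2](C)(N)[NH:7]C`. There N7 sits on C2, which now has four single bonds, and N4 is drawn with a double bond to C8, a terminal methylene end. In terms of bonds: N7-C2 forms, C8-N7 breaks, C2-N4 drops to a single bond, and C8-N4 rises to a double bond. The reacting atoms C2, N4, C8 and N7 form a ring of four atoms at the transition state.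

Now the forecast. The forecaster pictured the lone pair of N7 reaching toward C2 while its old bond to C8 stretches. It reasoned that a shift through four centres would be poorly aligned, and that the conjugation of the starting fragment would be given up along the way. The forecaster thought that the amino group on C2 and the methyl group on N7 should help somewhat. It reasoned that the product should lie above the reactant in energy, and that such a migration should therefore meet a high barrier. The forecaster argued that the transition state should then look like the product. It expected the breaking bond to be well stretched, and it expected the forming bond to be fairly short already. The forecaster concluded that the saddle point would come late on the path.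

On to the calculation, geometry first. The saddle point is marked by a single imaginary frequency of 551i cm-1. The new bond comes out in the optimised structure as N7-C2 at 1.71 Å at the transition state, to be read against N7-C2 at 1.47 Å at the product end of the path. The blind forecast of 1.90 Å for N7-C2 at the transition state was 0.19 Å too long. The old bond starts as C8-N7 at 1.47 Å at the reactant end of the path and the saddle point has C8-N7 at 1.81 Å at the transition state. For this second length, the forecast of 2.05 Å for C8-N7 was 0.24 Å too long. Side by side, C8-N7 at the transition state, 1.81 Å, is longer than N7-C2, 1.71 Å. Worth noting about the motion across the top: C8-N7 makes up 87% of the stretching of the two forming and breaking bonds in the imaginary mode.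

Next question: how high is the climb? One convention to fix for these notes: energies are given in electronic energy at ωB97M-V/def2-TZVP//B3LYP-D3(BJ)/def2-SVP in the gas phase, unless something else is named, and a barrier is counted from the minimum at the reactant end of the path. The calculation finds a barrier in electronic energy above the minimum at the reactant end of the path at ωB97M-V/def2-TZVP//B3LYP-D3(BJ)/def2-SVP in the gas phase that comes to 67.8 kcal/mol. The blind forecast of 40.0 kcal/mol for the barrier in electronic energy above the minimum at the reactant end of the path at ωB97M-V/def2-TZVP//B3LYP-D3(BJ)/def2-SVP in the gas phase was 27.8 kcal/mol too low. The two ends of the path are separated by a 15.5 kcal/mol reaction energy in electronic energy between the minima at the two ends of the path at ωB97M-V/def2-TZVP//B3LYP-D3(BJ)/def2-SVP in the gas phase.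

Last question: where on the path does the saddle point sit, and how far has each bond come there? A word on definitions: the charges are IAO charges and the bond orders are of Wiberg's kind, in the IAO basis, at B3LYP-D3(BJ)/def2-SVP. The ring at the saddle point shows an N7-C2 bond order of 0.70 at the transition state and a C8-N7 bond order of 0.60. The two bonds that only change their order show a C2-N4 bond order of 1.08 and a C8-N4 bond order of 1.38. Put as progress, N7-C2 has made 72% of its change in bond order, while C8-N7 has made 40% of its change in bond order. As for the sequence, along the path C8-N7 lags behind N7-C2, and the path has a single stage. The charges are worth a line each, reactant next to saddle point. For the migrating nitrogen I have a charge of -0.40 e on N7 at the reactant end of the path and a charge of -0.30 e on N7 at the transition state. For the receiving carbon the pair is a charge of 0.27 e on C2 at the reactant end of the path and a charge of 0.36 e on C2 at the transition state. Averaging the progress, the two forming and breaking bonds have made 56% of their change in bond order on average. On the position of the saddle point, the blind forecast that the transition state would be late does not hold: the saddle point is central.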